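Bonds to make in `C[C:2](C)=[S+:3][O-:5].O=C/[CH:4]=[CH:9]/c1ccco1>>C[C:2]1(C)[S:3][O:5][C@H:4](C=O)[C@H:9]1c1ccco1`: C2-C9 and O5-C4. Bonds to break outright: none in the drawing. As drawn, from left to right, this step is a 1,3-dipolar cycloaddition of a sulfine (a thiocarbonyl oxide) to an alkene.

Left side first. The sulfine is `C[C:2](C)=[S+:3][O-:5]`: C2 carries two methyl groups and a double bond to S3, S3 has the formal plus charge, and O5, bonded to S3, has the formal minus charge. The alkene is `O=C/[CH:4]=[CH:9]/c1ccco1`, with a trans double bond between C4 and C9. C4 carries a formyl group and one hydrogen. C9 carries one hydrogen and a furan ring, joined through the ring carbon next to the furan oxygen.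

Right side: `C[C:2]1(C)[S:3][O:5][C@H:4](C=O)[C@H:9]1c1ccco1` is a single neutral molecule with a saturated five-membered ring, running C2, S3, O5, C4, C9 and closing from C9 back to C2. C2-S3 drops to a single bond. C9-C4 drops to a single bond. S3 and O5 have lost their formal charges. The formyl group stands on the ring carbon bonded to O5, and the furan ring on the ring carbon bonded to C2. C4 and C9 are drawn as stereocentres.

The two levels differ in how the energy is computed, not in the structures: the geometries are those of B3LYP-D3(BJ)/def2-SVP; the energies are electronic, in the gas phase; by reaction energy is meant the difference between the separate, relaxed molecules of the two sides. The reaction energy of this step is -27.1 kcal/mol at B3LYP-D3(BJ)/def2-SVP, -23.7 kcal/mol at ωB97M-V/def2-TZVP, a shift of +3.4 kcal/mol. Within the class, over 512 counted steps, the shift has a median of +8.1 kcal/mol, eight of ten from +6.5 kcal/mol to +9.6 kcal/mol; this step, one of those counted, lies under that span. As to a further step of the class, the class's rule gives that step's reaction energy at ωB97M-V/def2-TZVP as the one at B3LYP-D3(BJ)/def2-SVP plus 8.1 kcal/mol, give or take 1.6 kcal/mol, as far as that span reaches from the median; what the margin covers is the shift's spread among the counted steps, not the error of either level. Worked on this step, -27.1 kcal/mol plus 8.1 kcal/mol makes -19.0 kcal/mol; the calculation at ωB97M-V/def2-TZVP has -23.7 kcal/mol; the difference, 4.7 kcal/mol, is outside the margin.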